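Reading the groups off `FC(F)[C:4]#[N+:7][S-:3].c1coc([C:5]2=[CH:9]CCC2)n1>>FC(F)[C:4]1=[N:7][S:3][C@:5]2(c3ncco3)CCC[C@H:9]12`: a difluoromethyl group sits on C4, the carbon end of the dipole, and an oxazole ring sits on C5, one end of the alkene. As drawn, from left to right, this step is a 1,3-dipolar cycloaddition of a nitrile sulfide to an alkene.

The left-hand molecule has a chain of three reacting atoms, C4, N7 and S3. C4-N7 is drawn as a triple bond, N7 carries the formal plus charge, and S3, at the other end of the chain, carries the formal minus charge and has N7 as its one bonded neighbour. The right-hand molecule is a cyclopentene whose one ring double bond is C9-C5. C5 bears the oxazole and a ring methylene carbon, and it has no hydrogen. C9 bears one hydrogen and a ring methylene carbon. The oxazole is joined to C5 through the ring carbon that lies between its oxygen and its nitrogen.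

Two bonds form: C4-C9 joins the carbon end of the dipole to the hydrogen-bearing alkene carbon, and S3-C5 joins the sulfur end to the oxazole-bearing alkene carbon. C9-C5 drops to a single bond, and C4-N7 goes from triple to double. New in the product is a five-membered ring of C4, N7, S3, C5 and C9, fused to the carbocycle along C9-C5. C5 now bears S3, the oxazole, C9 and a methylene carbon; C9 bears C4, C5, a methylene carbon and its hydrogen. N7 and S3 are drawn neutral.

Geometries from B3LYP-D3(BJ)/def2-SVP; on them electronic energies in the gas phase, barriers from the complex of the two partners. The barriers here count from the complex to which the two molecules first bind: at B3LYP-D3(BJ)/def2-SVP it lies 8.4 kcal/mol below them, and from them the barrier would read -2.9 kcal/mol, a negative number. The depth of the complex is no sharp number here: in a double-zeta basis close partners borrow each other's basis functions, and that lowers both the complex and the transition state by a few kcal/mol against the separated molecules. 5.5 kcal/mol at B3LYP-D3(BJ)/def2-SVP, 9.5 kcal/mol at ωB97M-V/def2-TZVP: this step's barrier moves by +4.0 kcal/mol between the two. In its class, 667 steps computed alike, the same change comes to +2.8 kcal/mol in the median and to between +1.7 kcal/mol and +4.0 kcal/mol in eight of ten: this step lies at the upper edge of that span. A next step of this class computed alike: its barrier at B3LYP-D3(BJ)/def2-SVP plus the class's median, give or take 1.2 kcal/mol, is what to expect at ωB97M-V/def2-TZVP: it held in eight of ten or more of these steps. This step's own sum, 8.3 kcal/mol, misses its barrier at ωB97M-V/def2-TZVP by 1.2 kcal/mol: within the allowance; with nothing added the two barriers lie 4.0 kcal/mol apart; this step is one of the 667 steps counted.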